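How do I read this step, `[H]/N=C(/C)N/[NH+:8]=[C-:4]/[H].C=[CH2:1]>>[H]/N=C(/C)N[NH:8][CH2:4][CH:1]=C`, from its structures through to its barrier, and what do I carry over to a further step?

Start at the reacting atoms of `[H]/[C-:4]=[NH+:8]/N/C(C)=N\[H]`. C4 bears one hydrogen and a formal negative charge, and a double bond joins it to N8, which bears one hydrogen and a formal positive charge. A carbon-carbon bond forms, a carbon-hydrogen bond forms, a carbon-hydrogen bond breaks and a carbon-nitrogen double bond becomes a single bond: this pattern the step shares with the other members of its class, steps that start from two molecules, all from a public data set, all recomputed at one level. For the class it counts which bonds change and which of them share an atom, nothing else in the molecules; no member has more than 10 non-hydrogen atoms.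

Now take the molecules one at a time. Next to N8 stands a nitrogen with one hydrogen, and that nitrogen is bonded to a carbon carrying a methyl group and a double bond to a further nitrogen, which bears one hydrogen. The partner, `C=[CH2:1]`, is ethene: C1 bears H1 and one further hydrogen, and a double bond joins C1 to a methylene end. Three of the four bonds that change end at C4. C4-H1 forms, C4-C1 forms, and C4-N8 drops to a single bond. C1-H1 breaks, and at C1 the new bond to C4 stands in the place of H1. At the saddle point three of the four named atoms, C4, C1 and H1, form a ring, and N8 lies outside it. New in the product `[H]/N=C(/C)N[NH:8][CH2:4][CH:1]=C` are the C4-C1 and C4-H1 bonds: C4 now bears two hydrogens between N8 and C1, C1 bears one hydrogen, and C4 and N8 are formally neutral.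

Measured from the separated molecules, the two barriers share one level, B3LYP-D3(BJ)/def2-SVP, which also gave geometries and harmonic frequencies; each gas counts as ideal, 1 atm, 298.15 K; in this class two molecules meet at the saddle point. Zero-point energy, thermal enthalpy and entropy all change on the way up; the first two changes, and minus the temperature times the third, make the electronic barrier a free energy of activation. In electronic energy the barrier is 21.2 kcal/mol, in free energy 29.9 kcal/mol: this step's correction comes to +8.7 kcal/mol. The entropy term alone comes to +10.0 kcal/mol: at the saddle point two molecules move as one unit, and free motion has turned into vibration. Four in five of 38 counted steps of the class show a correction from +7.8 kcal/mol to +10.6 kcal/mol, median +9.3 kcal/mol; this step's correction lies inside that range. A margin of 1.5 kcal/mol around the electronic barrier plus 9.3 kcal/mol took in at least four in five of these steps: keep it for a further step. 21.2 kcal/mol plus 9.3 kcal/mol makes 30.5 kcal/mol; computed: 29.9 kcal/mol; the gap, 0.6 kcal/mol, lies inside the margin.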